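Look first at the groups on the reacting atoms in this step: `Br[C:9]#[N+:1][O-:8].C[C:3](C)=[CH:6]c1cccc(Cl)c1>>C[C:3]1(C)[C:9](Br)=[N:1][O:8][C@H:6]1c1cccc(Cl)c1`. On the left, C9 carries a bromine, and N1 links it to O8. In the other partner, C3 carries two methyl groups, while C6 carries one hydrogen and a chlorophenyl ring. The step drawn here, read from left to right, is a 1,3-dipolar cycloaddition of a nitrile oxide to an alkene. Which bonds must form? C9-C3 and O8-C6 form, and C3-C6 drops to a single bond. The product, `CC1(C)C(Br)=NO[C@H]1c1cccc(Cl)c1`, carries a five-membered ring.

What would you expect from these structures alone? The forecaster reasoned that the bromine on C9 should make the dipole more electrophilic. It reasoned that the two methyls on C3 should raise the donor character of the alkene. It expected the aryl ring to stabilise partial positive charge at C6. The forecaster argued that C9 approaching a carbon with two methyls should push the barrier up. The forecaster concluded that the barrier should stand above that of a simple nitrile oxide with a terminal alkene.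

And the energy of the whole step? The forecaster reasoned that exchanging a carbon-carbon pi bond and the carbon-nitrogen triple bond for two sigma bonds and a carbon-nitrogen double bond should release a lot of energy. It expected the lost conjugation between alkene and ring to take some of that back. It expected the new quaternary C3 to take some back as well. The step should still run steeply downhill.

Now you need a convention. The setting, unless another is named: electronic energy, ωB97M-V/def2-TZVP//B3LYP-D3(BJ)/def2-SVP, the gas phase, with a barrier measured from the separated molecules. How high is the barrier, then? The calculation gives a barrier of 12.7 kcal/mol at ωB97M-V/def2-TZVP//B3LYP-D3(BJ)/def2-SVP in the gas phase, in electronic energy, above the separated molecules. The blind forecast of 18.0 kcal/mol for the barrier in electronic energy above the separated molecules at ωB97M-V/def2-TZVP//B3LYP-D3(BJ)/def2-SVP in the gas phase proved 5.3 kcal/mol too high.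

What if you start from the complex that the two partners form? Then you read a barrier of 19.0 kcal/mol at ωB97M-V/def2-TZVP//B3LYP-D3(BJ)/def2-SVP in the gas phase, in electronic energy, above the complex of the two partners. How far apart do the two zeros lie? Counted from the complex of the two partners the barrier in electronic energy at B3LYP-D3(BJ)/def2-SVP in the gas phase is 8.0 kcal/mol higher than counted from the separated molecules. One caution: in a basis of this size each partner borrows the other's basis functions once the two are close, which lowers the complex and the transition state by a few kcal/mol against the separated molecules (basis-set superposition).

Now keep the structures and change the method. One set of structures, the saddle point and the minima on both sides as optimised at B3LYP-D3(BJ)/def2-SVP, gives a barrier in electronic energy above the separated molecules in the gas phase of 6.8 kcal/mol at B3LYP-D3(BJ)/def2-SVP, 4.4 kcal/mol at B3LYP-D3(BJ)/6-31G(d), 11.9 kcal/mol at M06-2X/6-31G(d), 16.3 kcal/mol at M06-2X/def2-TZVP and 12.7 kcal/mol at ωB97M-V/def2-TZVP. Begin with the same functional and a new basis set: set against B3LYP-D3(BJ)/def2-SVP, B3LYP-D3(BJ)/6-31G(d)//B3LYP-D3(BJ)/def2-SVP lowers the barrier, counted from the separated molecules, by 2.4 kcal/mol; both barriers are in electronic energy in the gas phase. Next comes a new functional in that basis set: set against B3LYP-D3(BJ)/def2-SVP, M06-2X/6-31G(d)//B3LYP-D3(BJ)/def2-SVP raises the barrier, counted from the separated molecules, by 5.1 kcal/mol; both barriers are in electronic energy in the gas phase. Keep that functional and take a third basis set: set against B3LYP-D3(BJ)/def2-SVP, M06-2X/def2-TZVP//B3LYP-D3(BJ)/def2-SVP raises the barrier, counted from the separated molecules, by 9.5 kcal/mol; both barriers are in electronic energy in the gas phase.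

What about a continuum around the molecules? The barrier, counted from the separated molecules, rises by 1.3 kcal/mol on the way from the gas phase into a conductor-like polarizable continuum model of acetonitrile, at B3LYP-D3(BJ)/def2-SVP, in electronic energy. Same solvent, other model: the barrier, counted from the separated molecules, moves by 0.8 kcal/mol on the way from the gas phase into the SMD (solvation model based on density) continuum model of acetonitrile, at B3LYP-D3(BJ)/def2-SVP, in electronic energy: the two values count as about the same. Now the other solvent: the barrier, counted from the separated molecules, moves by 0.8 kcal/mol on the way from the gas phase into a conductor-like polarizable continuum model of toluene, at B3LYP-D3(BJ)/def2-SVP, in electronic energy: the two values count as about the same. One change of model remains: the barrier, counted from the separated molecules, rises by 1.3 kcal/mol on the way from the gas phase into the SMD (solvation model based on density) continuum model of toluene, at B3LYP-D3(BJ)/def2-SVP, in electronic energy.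

Where does the step lead? The path ends with a reaction energy of -50.9 kcal/mol at ωB97M-V/def2-TZVP//B3LYP-D3(BJ)/def2-SVP in the gas phase, in electronic energy, between the minima at the two ends of the path. The geometry's own method has a reaction energy of -40.7 kcal/mol at B3LYP-D3(BJ)/def2-SVP in the gas phase, in electronic energy, between the minima at the two ends of the path. The calculation also reports a reaction energy of -58.0 kcal/mol at ωB97M-V/def2-TZVP//B3LYP-D3(BJ)/def2-SVP in the gas phase, in electronic energy, between the separate, relaxed molecules of the two sides. On the reaction energy, the blind forecast of -42.0 kcal/mol for the reaction energy in electronic energy between the separate, relaxed molecules of the two sides at ωB97M-V/def2-TZVP//B3LYP-D3(BJ)/def2-SVP in the gas phase proved 16.0 kcal/mol too high.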